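Look at the two structures with me, `CC12[CH:3]=[CH:1][C:4](C)(O1)[C:6](=O)C2` on the left and `C[C:4]1=[CH:1][CH:3]2[C:6](=O)CC2(C)O1` on the right, and start where the forecaster started. The forecaster thought of an acyl group wandering along an allyl unit. You can read the bookkeeping off the drawings yourself: the carbonyl carbon C6 lets go of C4, so C4-C6 breaks, and it takes hold of the other end of the alkene, so C6-C3 forms. Meanwhile C4-C1 rises to a double bond and C1-C3 drops to a single bond. C4 carries a methyl group and the bridging oxygen.

What did the forecaster make of that? The forecaster reasoned that a shift of a carbon group of this kind is electronically disfavoured, so that the transition state should look like a stretched pair of radical centres. It reasoned that the centre developing at C4 would be stabilised by the oxygen, by the methyl group and by the neighbouring alkene. The acyl fragment was thought to be a reasonably stable radical as well. These features should bring the barrier down, the forecaster argued, but it expected the old bond to be almost gone before the new one contributes bonding. The barrier guess was made from that balance. For the geometry, the forecaster pictured C4-C6 as strongly stretched, and it expected C6-C3 to be the longer of the two contacts. The forecaster judged both changes to be about midway and the reaction energy to be near zero, so it expected a central transition state.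

Now to the calculation, and geometry comes before energy. Where is the acyl carbon at the saddle point? The reacting atoms form a ring of four atoms there, and the optimised structure has C6-C3 measuring 2.11 Å at the transition state. On this new contact, the forecast of 2.35 Å for C6-C3 came out 0.24 Å too long. The bond being given up starts as C4-C6 measuring 1.56 Å at the reactant end of the path, and the saddle point shows C4-C6 measuring 2.30 Å at the transition state. The forecast of 2.20 Å for C4-C6 came out 0.10 Å too short, which counts as a hit. The guess that C6-C3 would be the longer contact did not hold, though: it is the shorter.

How far have the bonds come electronically? A word on definitions for you to note: charges are IAO charges and bond orders are Wiberg bond orders in the IAO basis, at B3LYP-D3(BJ)/def2-SVP. On that footing, C6-C3 stands at 36% of its change in bond order at the transition state, while C4-C6 stands at 76% of its change in bond order. Against the guess that both changes would be about midway, C4-C6 has come further and C6-C3 less far. The calculation also finds that the two forming and breaking bonds have made 56% of their change in bond order on average. As to where the saddle point sits on the path, the blind forecast that the transition state would be central holds: the transition state is central.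

That leaves the height. Here is the convention for the energies: the level is ωB97M-V/def2-TZVP//B3LYP-D3(BJ)/def2-SVP in the gas phase and the energies are given in electronic energy, unless something else is named; a barrier is counted from the minimum at the reactant end of the path. The two ends of the path are separated by a reaction energy of 3.3 kcal/mol in electronic energy between the minima at the two ends of the path at ωB97M-V/def2-TZVP//B3LYP-D3(BJ)/def2-SVP in the gas phase. At this level, the ends lie somewhat further apart in energy than the forecaster's guess of near zero. How high is the climb between them? The geometry's own level gives a barrier of 52.7 kcal/mol in electronic energy above the minimum at the reactant end of the path at B3LYP-D3(BJ)/def2-SVP in the gas phase. A second functional yields a barrier of 56.7 kcal/mol in electronic energy above the minimum at the reactant end of the path at M06-2X/def2-TZVP//B3LYP-D3(BJ)/def2-SVP in the gas phase. The reference value is a barrier of 59.3 kcal/mol in electronic energy above the minimum at the reactant end of the path at ωB97M-V/def2-TZVP//B3LYP-D3(BJ)/def2-SVP in the gas phase. Regarding this height, the blind forecast of 38.0 kcal/mol for the barrier in electronic energy above the minimum at the reactant end of the path at ωB97M-V/def2-TZVP//B3LYP-D3(BJ)/def2-SVP in the gas phase came out 21.3 kcal/mol too low.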